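`CC(=O)N[C:9](COC/[CH:4]=[CH:3]/[CH:6]=[CH2:7])=[CH2:1]`

Let us start with what is drawn. C9 carries an acetamido group and a methylene of the tether, and a double bond joins it to the terminal carbon C1. C4 carries the other methylene of the tether, with an ether oxygen between the two methylenes, and it opens a conjugated chain of four carbons that ends in C7. The step we want on the board is `CC(=O)N[C:9](COC/[CH:4]=[CH:3]/[CH:6]=[CH2:7])=[CH2:1]>>CC(=O)N[C@:9]12COC[C@H:4]1[CH:3]=[CH:6][CH2:7][CH2:1]2`. The step drawn here, read from left to right, is an intramolecular Diels-Alder reaction. C7-C1 and C4-C9 are the two bonds that form. C1-C9, C3-C4 and C7-C6 each drop to a single bond, and C6-C3 rises to a double bond. The product holds a six-membered carbocycle fused to a five-membered ring that contains the ether oxygen.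

What should we make of this before any number? The forecaster reasoned that the nitrogen lone pair would make the alkene electron-rich and that neither partner would be strongly activated toward the other. It expected the new quaternary centre at C9 to cost extra. The forecaster thought the tether would work against this by holding the ends close. It reasoned that swapping two pi bonds for two single bonds would be strongly downhill. That gain should be partly offset by the closing of the fused ether ring and the loss of conjugation at the amide.

For the numbers we use the setting, unless another is named: electronic energy, ωB97M-V/def2-TZVP//B3LYP-D3(BJ)/def2-SVP, the gas phase, with a barrier measured from the minimum at the reactant end of the path. The calculation arrives at a barrier that comes to 23.4 kcal/mol in electronic energy above the minimum at the reactant end of the path at ωB97M-V/def2-TZVP//B3LYP-D3(BJ)/def2-SVP in the gas phase. On the climb itself, the blind forecast of 26.0 kcal/mol for the barrier in electronic energy above the minimum at the reactant end of the path at ωB97M-V/def2-TZVP//B3LYP-D3(BJ)/def2-SVP in the gas phase lies 2.6 kcal/mol over the calculated value.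

Now we walk through the kinds of energy, starting from that bare electronic value. Zero-point energy is the vibrational energy that a molecule keeps even in its lowest state. With that term included, we have a barrier that comes to 24.2 kcal/mol in electronic energy with zero-point energy above the minimum at the reactant end of the path at ωB97M-V/def2-TZVP//B3LYP-D3(BJ)/def2-SVP in the gas phase. Enthalpy gives a barrier that comes to 22.9 kcal/mol in enthalpy above the minimum at the reactant end of the path at ωB97M-V/def2-TZVP//B3LYP-D3(BJ)/def2-SVP in the gas phase. Free energy brings a barrier that comes to 26.6 kcal/mol in free energy (harmonic, 1 M) above the minimum at the reactant end of the path at ωB97M-V/def2-TZVP//B3LYP-D3(BJ)/def2-SVP in the gas phase. Treating the low modes separately leaves a barrier that comes to 25.8 kcal/mol in free energy (low modes after Grimme, 1 M) above the minimum at the reactant end of the path at ωB97M-V/def2-TZVP//B3LYP-D3(BJ)/def2-SVP in the gas phase.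

Now we keep the geometries and vary the method. On the geometries optimised at B3LYP-D3(BJ)/def2-SVP, the saddle point's and those of the minima on both sides, the barrier in electronic energy above the minimum at the reactant end of the path in the gas phase comes to 18.2 kcal/mol at B3LYP-D3(BJ)/def2-SVP, 17.6 kcal/mol at B3LYP-D3(BJ)/6-31G(d), 20.0 kcal/mol at B3LYP-D3(BJ)/def2-TZVP, 22.6 kcal/mol at M06-2X/def2-TZVP and 23.4 kcal/mol at ωB97M-V/def2-TZVP.

Solvent goes on the board last. The barrier, counted from the minimum at the reactant end of the path, moves by 0.8 kcal/mol on the way from the gas phase into the SMD (solvation model based on density) continuum model of acetonitrile, at B3LYP-D3(BJ)/def2-SVP, in electronic energy: the two values count as about the same. The barrier, counted from the minimum at the reactant end of the path, moves by 0.1 kcal/mol on the way from the gas phase into the SMD (solvation model based on density) continuum model of toluene, at B3LYP-D3(BJ)/def2-SVP, in electronic energy: the two values count as about the same.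

Where does the step lead? It has a reaction energy that comes to -36.7 kcal/mol in electronic energy between the minima at the two ends of the path at ωB97M-V/def2-TZVP//B3LYP-D3(BJ)/def2-SVP in the gas phase. The blind forecast of -32.0 kcal/mol for the reaction energy in electronic energy between the minima at the two ends of the path at ωB97M-V/def2-TZVP//B3LYP-D3(BJ)/def2-SVP in the gas phase lies 4.7 kcal/mol over the calculated value.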